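On seeing `C/[N:1]=[C:8](C)/[CH:9]=[CH:5]\N` beside `C[C:8]1=[CH:9][C@@H:5](N)[N:1]1C`, the forecaster thought of a chain of four atoms whose two ends would have to meet. N1, C8, C9 and C5 make up that chain, and in the product they make up a ring of four atoms. The drawn structures show what must happen. C5-N1 forms. C8-N1 drops to a single bond, C9-C5 drops to a single bond, and C8-C9 rises to a double bond. Nothing is cut.

What would one need to know to guess the height of the climb? The forecaster reasoned that the amino group on C5 would push electron density along the chain toward N1. It expected the two ends to carry opposite partial charges for that reason, and it expected this to ease their approach. Against that, the forecaster held that the small ring would be costly to close, so that the product should lie above the open chain. The forecaster concluded that a closure of this kind should have its saddle point close to the product. It expected the new bond to be fairly short there, though it should still be longer than an ordinary single bond between carbon and nitrogen.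

Now the questions can be put to the calculation one at a time. How many events does the path hold? The calculation finds that the path has a single stage, and the saddle point has a single imaginary frequency of 441i cm-1. How close have the two ends come? The calculation gives a C5-N1 distance of 2.18 Å at the transition state, to be set beside a C5-N1 distance of 1.54 Å at the product end of the path.

A distance alone does not tell how much bond there is, and a convention is needed: by bond order is meant the Wiberg bond order in the IAO basis, by charge the IAO charge, at B3LYP-D3(BJ)/def2-SVP. With it the calculation gives a bond order of 0.37 for C5-N1 at the transition state, and C5-N1 stands at 37% of its change in bond order. What of the other three bonds of the ring at that point? The calculation gives a bond order of 1.19 for C9-C5, a bond order of 1.44 for C8-C9 and a bond order of 1.43 for C8-N1.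

Do the ends carry the charges that were pictured? At the start the calculation gives a charge of 0.03 e on C5 at the reactant end of the path and a charge of -0.35 e on N1. At the saddle point it gives a charge of 0.14 e on C5 at the transition state and a charge of -0.36 e on N1.

Only now does the energy come in, and its terms have to be fixed: unless something else is named, an energy here is an electronic energy at ωB97M-V/def2-TZVP on geometries from B3LYP-D3(BJ)/def2-SVP in the gas phase, and a barrier is counted from the minimum at the reactant end of the path. How high is the climb? The calculation gives a barrier of 51.4 kcal/mol in electronic energy above the minimum at the reactant end of the path at ωB97M-V/def2-TZVP//B3LYP-D3(BJ)/def2-SVP in the gas phase. Where does the ring stand against the open chain? The calculation gives a reaction energy of 24.1 kcal/mol in electronic energy between the minima at the two ends of the path at ωB97M-V/def2-TZVP//B3LYP-D3(BJ)/def2-SVP in the gas phase.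

The guesses can then be taken in turn. On the new bond, the blind forecast of 2.05 Å for C5-N1 at the transition state came out 0.13 Å too short, which counts as a hit. On the place of the saddle point along the path, the blind forecast that the transition state would be late does not hold: the saddle point is early. On the energy, the blind forecast of 36.0 kcal/mol for the barrier in electronic energy above the minimum at the reactant end of the path at ωB97M-V/def2-TZVP//B3LYP-D3(BJ)/def2-SVP in the gas phase came out 15.4 kcal/mol too low.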